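Begin with the drawing: `[O:1]1[C@@H:9]([CH2:5]O)[C@H:10]([OH:7])[C@H:4]([C@H:6]([O:3][C@@H]2O[C@H]([C@H]([C@H]([C@@H]2O)O)O)COCc2ccccc2)[CH2:2]1)[OH:8]`. Put your finger on the benzene ring at one end. A methylene joins it to an ether oxygen, another methylene joins that oxygen to a sugar ring carrying hydroxyl groups, and the ring carbon beside that sugar's ring oxygen passes through O3 to C6. Follow the atoms C9-C10-C4-C6-C2-O1, and note that O1 bonds back to C9. What does this ring do? The motion is a tetrahydropyran ring leaving its chair. Around it, C9 carries the hydroxymethyl group through C5, C10 carries the hydroxyl O7, C4 carries the hydroxyl O8, C6 carries the link O3, and C2 is a bare methylene beside O1. In the chair, C5 on C9 is equatorial, O7 on C10 is equatorial, O8 on C4 is equatorial and O3 on C6 is equatorial. Who supplies the energies? The neural network potential OrbMol v2 gave both energies and geometries.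

The forecaster first noted that C2 was a plain methylene beside O1, so the ring held no carbon with two oxygens, and the cost of moving had to come from torsion, ring substituents and hydrogen bonds. The starting chair seemed to the forecaster about as relaxed as this ring could be, with the hydroxyls O7 and O8 likely forming a cooperative chain of weak hydrogen bonds that perhaps reached O3 and the hydroxymethyl oxygen on C5. Leaving the chair, the forecaster reasoned, demanded eclipsing around C10-C4 and C4-C6 and took the vicinal oxygens through awkward arrangements. The forecaster judged that the ring oxygen eased the torsional cost a little, while the crowded substituents and the partly broken hydroxyl chain added to it, and these effects seemed to cancel, leaving a barrier about that of bare oxane. In the twist-boat the forecaster pictured the glycosyl group on C6 and the hydroxymethyl on C9 seeking pseudo-equatorial positions while the hydroxyls reorganised. A new cross-ring hydrogen bond struck the forecaster as likely to recover part of the loss in the gas phase, which placed the end point moderately above the chair and somewhat below the usual gap of the unsubstituted ring.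

Now turn to the calculation. The zero is the starting form, with gas-phase electronic energy, if nothing else is said. Climb out of the chair and you reach a saddle point 9.5 kcal/mol above the start in electronic energy. One initial conformer stands behind the barrier. How did the forecast fare? On the barrier in electronic energy the forecaster named 10.0 kcal/mol, which is 0.5 kcal/mol too high. The same climb carries a barrier of 9.5 kcal/mol in free energy at 298 K, Grimme's treatment of low modes. What lies beyond the saddle? The ring starts as a chair and ends as a twist-boat. The second minimum sits 5.3 kcal/mol above the first in electronic energy. The free energy of the step at 298 K comes to 5.1 kcal/mol. The forecast of 5.5 kcal/mol for end minus start in electronic energy came out 0.2 kcal/mol too high. You then read off a barrier of 4.2 kcal/mol in electronic energy for the way back. In the chair the total pucker of the ring is 0.57 Å, at the transition state 0.58 Å, in the twist-boat 0.76 Å. How far does the step reach? The inverted chair lies beyond this step and was not calculated. What was the model trained to copy? The potential approximates ωB97M-V with def2-TZVPD.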